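The forecaster got to see the structures, the bonds that change, the level and the medium, and not one number of the calculation. Here is the drawing it had: `CCC[NH:6][CH:3]=O>>CCC[N:6]=[C:3]=O.[H][H]`. Reading it off: the propyl chain sits on N6, N6 also carries H6 and is joined to C3, and C3 carries the oxygen and H3. On the right, H6 and H3 have left as a hydrogen molecule, and the propyl chain stays on N6. C3-H3 breaks, N6-H6 breaks, H6-H3 forms, and N6-C3 rises to a double bond. The reacting atoms form a ring of four atoms at the transition state.

From these bonds the forecaster pictured a four-center elimination with a kite-shaped transition state. It reasoned that H6 and H3 would have to approach each other closely. It thought the orbitals would force the two hydrogens to slide past each other while the pi bond would still be unfinished. The forecaster judged that such an elimination would be costly. The forecaster thought the propyl chain would help weakly, and it thought the carbonyl oxygen would take up density from the loosening bond. The forecaster argued that trading a nitrogen-hydrogen and a carbon-hydrogen bond for one hydrogen-hydrogen bond and a further pi bond would cost energy overall. It guessed a figure for the barrier from that balance. The forecaster expected a late transition state. It reasoned that the two hydrogens would have to be close to bonded before the heavy atoms relaxed. It argued that a step that costs energy should put the saddle toward the product. The forecaster thought C3-H3 would be the more polarizable bond and would stretch the more easily. It guessed a length for that bond and a length for N6-H6.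

Now the optimised transition state, bond by bond. On the carbon side the path starts from a C3-H3 distance of 1.12 Å at the reactant end of the path, and the saddle point has a C3-H3 distance of 1.53 Å at the transition state. The forecast of 1.55 Å for C3-H3 came out 0.02 Å too long, which counts as a hit. On the nitrogen side the path starts from an N6-H6 distance of 1.01 Å at the reactant end of the path, and the saddle point carries an N6-H6 distance of 1.38 Å at the transition state. For that bond, the forecast of 1.40 Å for N6-H6 came out 0.02 Å too long, which counts as a hit. The forming bond shows an H6-H3 distance of 1.01 Å, against an H6-H3 distance of 0.76 Å at the product end of the path.

A convention for what comes next: the charges are IAO charges and the bond orders are of Wiberg's kind, in the IAO basis, at B3LYP-D3(BJ)/def2-SVP. The four-atom ring carries H6-H3 with a bond order of 0.36 at the transition state, C3-H3 with a bond order of 0.35 and N6-H6 with a bond order of 0.34. Between nitrogen and carbon the saddle point holds N6-C3 with a bond order of 1.54.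

The charges of the departing pair come next: the path leads from H3 with a charge of 0.08 e at the reactant end of the path to H3 with a charge of -0.11 e at the transition state, and from H6 with a charge of 0.26 e at the reactant end of the path to H6 with a charge of 0.24 e at the transition state. On the carbon the path leads from C3 with a charge of 0.30 e at the reactant end of the path to C3 with a charge of 0.45 e at the transition state. On the nitrogen it leads from N6 with a charge of -0.33 e at the reactant end of the path to N6 with a charge of -0.41 e at the transition state.

How far along is each bond? C3-H3 stands at 60% of its change in bond order, and N6-H6 stands at 63% of its change in bond order. H6-H3 stands at 36% of its change in bond order. The three forming and breaking bonds have made 53% of their change in bond order on average. The saddle point has a synchronicity of 0.84 at the transition state. On where that saddle point stands, the blind forecast that the transition state would be late does not hold: the saddle point is central.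

Energy comes at the end of these notes. Barriers are counted from the minimum at the reactant end of the path; unless something else is named they are given in electronic energy, in the gas phase, at ωB97M-V/def2-TZVP//B3LYP-D3(BJ)/def2-SVP. For the whole step the calculation gives a reaction energy of 25.9 kcal/mol in electronic energy between the minima at the two ends of the path at ωB97M-V/def2-TZVP//B3LYP-D3(BJ)/def2-SVP in the gas phase. The climb to the saddle point comes out as a barrier in electronic energy above the minimum at the reactant end of the path at ωB97M-V/def2-TZVP//B3LYP-D3(BJ)/def2-SVP in the gas phase that comes to 84.5 kcal/mol. The blind forecast of 80.0 kcal/mol for the barrier in electronic energy above the minimum at the reactant end of the path at ωB97M-V/def2-TZVP//B3LYP-D3(BJ)/def2-SVP in the gas phase came out 4.5 kcal/mol too low.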